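Which bonds have to be made and broken in `CC(C)[C:6](=[CH2:7])[CH2:9][B-:3](F)(F)[N+:5](C)=[CH2:1]>>CC(C)[C:6]([CH2:7][CH2:1][N:5](C)[B:3](F)F)=[CH2:9]`? You make C7-C1 and you break C9-B3. As drawn, from left to right, this step is a transfer of the allyl group from boron to the imine carbon within the adduct of an allylborane with an imine, over a ring of six, giving an aminoborane. What does the reactant look like around those atoms? B3 carries two fluorines and a formal negative charge, and it is bonded to C9 and to N5. N5 carries a formal positive charge and a methyl group, and it is double-bonded to C1, a methylene end. From C9, also a methylene, you reach C6, which bears an isopropyl group and is double-bonded to C7, a second methylene end. And what happens to the double bonds? C7-C6 drops to a single bond, C6-C9 rises to a double bond, and N5-C1 drops to a single bond. What do you have in the product? C9 is now a methylene end on C6, and N5 bears a methyl group, C1 and B3. B3 keeps its two fluorines, and neither B3 nor N5 has a formal charge. At the saddle point, C1, N5, B3, C9, C6 and C7 form a ring of six, a boat. The level is B3LYP-D3(BJ)/def2-SVP throughout, and the kind of energy is electronic; the structures are the gas-phase ones throughout, and a solvent model is laid on them in single-point calculations; a barrier is counted from the reactant at its lowest located minimum. This step's barrier is 10.8 kcal/mol in the gas phase and 12.5 kcal/mol in a conductor-like polarizable continuum model of toluene: a change of +1.7 kcal/mol. Across the 81 steps counted in this class, eight of ten shifts lie from +0.5 kcal/mol to +1.8 kcal/mol, around a median of +1.2 kcal/mol; this step, itself counted, lies within that span. As for a further step of this class, the estimate of the barrier in the conductor-like model of toluene is the value in the gas phase plus 1.2 kcal/mol, plus or minus 0.7 kcal/mol, the span's greatest distance from the median; the margin takes up the spread of the shift: how near a continuum model comes to a real solvent is another matter; more than half of the median shift is margin here (0.7 kcal/mol of 1.2 kcal/mol): the direction carries to a further step, the size much less so. Taking this step as the case, 10.8 kcal/mol plus 1.2 kcal/mol is 12.0 kcal/mol; in the conductor-like model of toluene the calculation finds 12.5 kcal/mol, and that leaves 0.5 kcal/mol, inside the margin; with nothing added the gap would be 1.7 kcal/mol.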